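What sits on the reacting atoms in `CC(C)(C)[C:5]1=[CH:7][CH:8]=[CH:1][C:2](C)(C)[S:9]1>>CC(C)(C)[C:5](/[CH:7]=[CH:8]\[CH:1]=[C:2](C)C)=[S:9]`? On the left, S9 is held in a six-membered ring between C2 and C5. C2 is saturated and carries two methyl groups, C5 carries a tert-butyl group, and C1, C8 and C7 each carry one hydrogen. On the right the ring is gone: the two methyl groups stand on C2 at the end of an open chain, and the tert-butyl group stays on C5, which is now doubly bonded to sulfur. The step drawn here, read from left to right, is a six-electron ring opening of a 2H-thiopyran, in which the bond from sulfur to the saturated ring carbon breaks, to an open-chain thiocarbonyl compound with a cis middle double bond.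

What has to change, bond by bond? S9-C2 breaks. S9-C5 rises to a double bond. C2-C1 rises to a double bond. C8-C7 rises to a double bond. C1-C8 drops to a single bond. C7-C5 drops to a single bond.

A drawing gives no heights, however. The saddle point and the minima on both sides were optimised at B3LYP-D3(BJ)/def2-SVP, and every other level named below is a single point on those structures. That leaves three things open. How high is the barrier at each level? Where does the product lie against the reactant at each level? And how far does each single point stand from the level of the geometries?

Before any number can be weighed, its terms have to be fixed: energies are given in electronic energy at B3LYP-D3(BJ)/def2-SVP in the gas phase, unless something else is named, and a barrier is counted from the reactant at its lowest located minimum. What does the barrier come to before any single point? The calculation gives a barrier of 25.8 kcal/mol above the reactant at its lowest located minimum, in electronic energy at B3LYP-D3(BJ)/def2-SVP in the gas phase. What comes out of the same structures elsewhere? The first single point yields a barrier of 26.0 kcal/mol above the reactant at its lowest located minimum, in electronic energy at B3LYP-D3(BJ)/def2-TZVP//B3LYP-D3(BJ)/def2-SVP in the gas phase. The second single point brings a barrier of 33.8 kcal/mol above the reactant at its lowest located minimum, in electronic energy at ωB97M-V/def2-TZVP//B3LYP-D3(BJ)/def2-SVP in the gas phase.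

The same doubt applies to the other end of the path, so the product needs its own check. The optimised minima come with a reaction energy between the reactant and the product, each at its lowest located minimum, in electronic energy at B3LYP-D3(BJ)/def2-SVP in the gas phase that comes to 14.1 kcal/mol. The first single point supplies a reaction energy between the reactant and the product, each at its lowest located minimum, in electronic energy at B3LYP-D3(BJ)/def2-TZVP//B3LYP-D3(BJ)/def2-SVP in the gas phase that comes to 13.8 kcal/mol. The second single point supplies a reaction energy between the reactant and the product, each at its lowest located minimum, in electronic energy at ωB97M-V/def2-TZVP//B3LYP-D3(BJ)/def2-SVP in the gas phase that comes to 20.8 kcal/mol.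

That leaves the third question, asked of the barrier alone, with the single points taken in the same order. For the first of them, with B3LYP-D3(BJ)/def2-SVP as the reference, B3LYP-D3(BJ)/def2-TZVP//B3LYP-D3(BJ)/def2-SVP moves the barrier, counted from the reactant at its lowest located minimum, by no more than 0.2 kcal/mol, which counts as about the same, in electronic energy in the gas phase. For the second, with B3LYP-D3(BJ)/def2-SVP as the reference, ωB97M-V/def2-TZVP//B3LYP-D3(BJ)/def2-SVP gives a barrier, counted from the reactant at its lowest located minimum, that is 8.0 kcal/mol higher, in electronic energy in the gas phase.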